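Which bonds are made and broken in the step `COC[C:5]([CH:6]=[CH2:8])=[N+:3]=[N-:9]>>COC[C:5]1=[CH:6][CH2:8][N:9]=[N:3]1`, and what sits at the reacting atoms?

As drawn, from left to right, this step is a 1,5-electrocyclisation of a vinyldiazo compound to a 3H-pyrazole.

C8-N9 is the one bond to be made, and no bond breaks. C8-C6 drops to a single bond and C6-C5 rises to a double bond. The double bond from C5 to N3 is drawn single in the product. The reactant is a diazo compound: its diazo carbon C5 carries a methoxymethyl group and a vinyl group made up of C6 and C8, while N3 bears the positive and N9 the negative formal charge. C8 is the methylene end of the vinyl group, and N9 is the terminal nitrogen. The product carries no formal charge and has a five-membered ring of C5, C6, C8, N9 and N3, with a double bond between N9 and N3.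

The zero of every barrier is the reactant at its lowest located minimum; every structure stays as optimised in the gas phase; a solvent model changes the energy alone; the level is B3LYP-D3(BJ)/def2-SVP throughout, and the kind of energy is electronic.

The barrier of this step is 25.3 kcal/mol in a conductor-like polarizable continuum model of acetonitrile, 24.7 kcal/mol in the SMD (solvation model based on density) continuum model of acetonitrile: a change of -0.6 kcal/mol.

Looking at all 97 counted steps of this class, the shift of the barrier has -0.6 kcal/mol as its median and -0.7 kcal/mol to -0.3 kcal/mol as the span of eight in ten; this step belongs to those counted and lies within that span.

With a further step of the class in view, take 0.6 kcal/mol off its barrier in the conductor-like model of acetonitrile to estimate the one in the SMD model of acetonitrile; the margin on that is 0.3 kcal/mol (so far does the span reach from its median); no error of a continuum model is in that margin, only the spread of the shift.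

For the step at hand, 25.3 kcal/mol less 0.6 kcal/mol gives 24.7 kcal/mol, the very value computed in the SMD model of acetonitrile, to the tenth; the barrier in the conductor-like model of acetonitrile, left as it is, lies 0.6 kcal/mol from the value computed in the SMD model of acetonitrile.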